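The groups next to the metal open this step: `[Rh+2:4]<-1<-2<-3<-4(<-[n:5]5c6c(non6)nc(O)c5-c5[cH:1]scc5)(<-[cH]5[cH]4[cH]1[cH]3[cH-]52)[O:3]C(=[O:2])C>>[Rh+2:4]1<-2<-3<-4<-5(<-[O:3]=C([OH:2])C)(<-[n:5]6c7c(nc(O)c6-c6[c:1]1scc6)non7)<-[cH]1[cH]5[cH-]4[cH]2[cH]31`. In the starting complex Rh4 carries cyclopentadienyl and acetate. A pyrazine ring, fused to an oxadiazole ring and bearing a hydroxyl group, also lends its nitrogen N5 to Rh4, and the carbon beside N5 carries a thiophene ring, attached through the carbon next to C1, with H1 on C1. Arrows mark ligand atoms that lend electrons to the metal, and arrows from neighbouring carbons stand for one side-on hold. The origin of both energies and geometries is a neural network potential, OrbMol v2. The acetate carries O3 on Rh4 and holds O2 at the end of a carbon-oxygen double bond. Which atom receives the hydrogen, and which bonds change? By the drawing, Rh4-C1 and H1-O2 form, and C1-H1 breaks. The drawing shows a metalation of an aromatic carbon by rhodium, with the proton passed to a bound carboxylate. In the end form, a ring runs through Rh4, N5 and C1, the thiophene sits on the metal through C1, and acetic acid remains attached through O3, with the former H1 on O2. Is C1 already within reach of the metal at the start? Though it is not drawn, at the start C1 is in contact with Rh4. How does this contact develop along the path? Rh4-C1 runs from 2.47 Å in the first minimum to 2.23 Å at the saddle point and to 2.01 Å in the second minimum. How far has the hydrogen travelled at the transition state? In the first minimum C1-H1 is 1.08 Å, at the transition state 1.22 Å, and H1-O2 is 1.46 Å in the transition structure and 0.98 Å in the second minimum. At the transition state the angle C1-H1-O2 comes to 170°. What becomes of the other atoms on the metal? In the first minimum Rh4-O3 is 2.03 Å, at the saddle point 2.05 Å, in the second minimum 2.14 Å, and Rh4-N5 goes from 2.11 Å in the first minimum to 2.10 Å at the saddle point and to 2.09 Å in the second minimum. The angle N5-Rh4-C1 moves from 76° at the saddle to 77° in the second minimum, and the angle O3-Rh4-C1 measures 98° in the transition structure. The frame of the calculation comes next. This is one step of the cycle, from a complex taken as already formed. The whole is a singly charged cation, treated without a counterion. OrbMol v2 was fitted to ωB97M-V/def2-TZVPD; a small network taught at that level on similar steps corrected the electronic energies. Zero-point energy is left out of the electronic energies, and a hydrogen moves in this step. Barriers count from the starting minimum, in gas-phase electronic energy. The path begins with a climb of 3.0 kcal/mol to the saddle point. The path was followed from one initial conformer. The barrier counts from the form with a free carboxylate arm, not from the chelate. Counted from the start, the final form is 19.7 kcal/mol lower, which leaves 22.7 kcal/mol for the reverse step.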